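Take a look at the board, everyone: `[N-:5]=[N+:4]=[O:6].CN(C)C(=O)[C:3]#[CH:7]>>CN(C)C(=O)[c:3]1[o:6][n:4][n:5][cH:7]1`. What sits at the reacting atoms? On the alkyne you find the dimethylamide group on C3, joined through its carbonyl carbon, and a single hydrogen on C7; in the other molecule, O6 and N5 are the two ends of a three-atom chain with N4 in the middle. As drawn, from left to right, this step is a 1,3-dipolar cycloaddition of nitrous oxide to an alkyne.

Now read both sides with me. What stands on the left? You have nitrous oxide, a neutral molecule whose drawing puts a formal positive charge on N4 and a formal negative charge on N5, and a terminal alkyne whose triple bond is C3-C7. What stands on the right? You have one molecule, a five-membered ring made of C3, O6, N4, N5 and C7, with no formal charges. Which bonds are new? There are two: O6-C3 forms between the oxygen end of the chain and the amide-bearing carbon, and N5-C7 forms between the nitrogen end and the hydrogen-bearing carbon. Which bonds are gone? None of the drawn connections breaks. C3-C7, triple on the left, is a ring bond on the right, and O6-N4, double on the left, is a ring bond there as well.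

Both reaction energies are differences between the separate, relaxed molecules of the two sides, product side less reactant side; a single level serves throughout, B3LYP-D3(BJ)/def2-SVP in the gas phase, for geometries and harmonic frequencies too; throughout this class two molecules become one; free energies are for ideal gases at 298.15 K, each species at 1 atm; the entropy term of a correction is minus that temperature times the change of entropy, so a loss of entropy gives it a plus sign. This step has an electronic reaction energy of -44.4 kcal/mol; in free energy it stands at -30.7 kcal/mol: a correction of +13.7 kcal/mol. +11.3 kcal/mol is the entropy term by itself: two freely moving molecules have become one, which trades translation and rotation for vibration; the remaining +2.4 kcal/mol of the correction comes from zero-point energy and thermal enthalpy. Class aside, over 30,148 computed steps in which two molecules become one, none larger than 28 non-hydrogen atoms, the correction has a median of +18.1 kcal/mol, and four in five lie between +16.0 kcal/mol and +19.8 kcal/mol; for a step whose class is not counted, that gives the rule by the count of molecules: electronic reaction energy plus 18.1 kcal/mol, margin 2.1 kcal/mol. That margin comes from the classes counted, most of them cycloadditions, and does not hold for every class: many steps that join two molecules add only about 15 kcal/mol. Among 119 counted steps of this class the median correction is +15.0 kcal/mol; +14.5 kcal/mol to +16.3 kcal/mol holds four in five; this step lies under that range. The reaction energy in free energy of a further step of this class is estimated as its electronic reaction energy plus 15.0 kcal/mol, the margin being 1.3 kcal/mol (how far that range reaches from its median: at least four in five of the counted steps stay within that margin); what the margin covers is the correction's spread, not the error of a reaction energy. On this step the rule by the count of molecules gives -26.3 kcal/mol against -30.7 kcal/mol computed: 4.4 kcal/mol apart, outside the count's margin of 2.1 kcal/mol. By the class's median, -44.4 kcal/mol plus 15.0 kcal/mol, the estimate for this step is -29.4 kcal/mol: a gap of 1.3 kcal/mol to the computed -30.7 kcal/mol, inside the class's margin of 1.3 kcal/mol; here the class's rule comes nearer; a step beyond the end of the class's range that lies nearer the median can still lie inside the class's margin, which is that range's longer side.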